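In `[CH:1]#[N+:5][NH-:6].C[C:2](C)=[CH:3]C=O>>C[C:2]1(C)[NH:6][N:5]=[CH:1][C@@H:3]1C=O` you have to make C1-C3 and N6-C2, and you break nothing outright. What happens to the multiple bonds? C1-N5 drops from a triple to a double bond, and C3-C2 drops to a single bond.

Now read the two partners. `[CH:1]#[N+:5][NH-:6]` is a chain of three heavy atoms: C1 carries one hydrogen and the triple bond to N5, N5 carries the formal positive charge, and N6 carries one hydrogen and the formal negative charge. `C[C:2](C)=[CH:3]C=O` is an unsaturated aldehyde: C2 bears the two methyl groups, and C3 bears one hydrogen and the aldehyde group.

Which end meets which? C1 attaches to C3, the carbon next to the aldehyde group, and N6 attaches to C2, the carbon with the methyl groups. C1-C3 and N6-C2 form in the same step.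

Where does that leave you? In `C[C:2]1(C)[NH:6][N:5]=[CH:1][C@@H:3]1C=O`, the atoms C1, C3, C2, N6 and N5 stand in one ring. N5 and N6 no longer carry formal charges as drawn, N6 keeps its hydrogen, and C2 keeps both methyl groups. C3 is now a stereocentre, and the aldehyde group hangs on it, untouched by the bond changes as drawn.

And the saddle point between the two ends? Its reacting atoms form a ring of five atoms, and the aldehyde's carbonyl group lies s-cis to the reacting C3-C2 double bond. How high is the pass to that structure?

Energies are electronic, at B3LYP-D3(BJ)/def2-SVP; the barrier is counted from the complex of the two partners; each number in a solvent rests on single points at the gas-phase geometries and is set against the gas phase; 0.5 kcal/mol or less counts as about the same. For this step the calculation gives a barrier of 12.2 kcal/mol in the gas phase. In the conductor-like model acetonitrile lowers the barrier by 1.1 kcal/mol and toluene lowers it by 0.6 kcal/mol. In SMD acetonitrile lowers the barrier by 1.0 kcal/mol and toluene lowers it by 0.5 kcal/mol: the second counts as about the same as in the gas phase. Which of the two continuum models is used, the conductor-like one or SMD, moves the barrier by no more than 0.5 kcal/mol for either solvent. The product as drawn carries no formal charges. The charges are IAO charges. The labelled atoms are C1, N5 and N6 of the three-atom chain and C2 and C3 of the aldehyde's carbon chain; at them C1-C3 and N6-C2 form, C1-N5 drops from a triple to a double bond, and C3-C2 drops to a single bond. The labelled atoms bear 0.28 e less charge, whatever its sign, at the transition state than at the reactant end of the path. Take 100 steps computed alike whose labelled atoms bear over 0.10 e less charge, signs aside, at the transition state: acetonitrile in the conductor-like model lowers the barrier in 31 of them, leaves it about the same in 37 and raises it in 32; this step is among the 31 with the lower barrier; in SMD acetonitrile lowers this step's barrier.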